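Two bonds have to be made in `N#CC[N:4]=[N+:6]=[N-:2].Fc1ccccc1[C:5]#[CH:7]>>N#CC[n:4]1[n:6][n:2][c:5](-c2ccccc2F)[cH:7]1`: N4-C7 and N2-C5. I find no bond drawn as broken outright. Now I read the atoms. N4 is the azide nitrogen that carries the methylene with the cyano group. N6 is the middle nitrogen, with the formal positive charge. N2 is the end nitrogen, with the formal negative charge. C5 is the alkyne carbon on the ring with the fluorine, and C7 is the alkyne carbon that carries the hydrogen. So C5 ends up bonded to N2, and C7 ends up bonded to N4. The new ring on the right has five atoms: N4, N6, N2, C5 and C7. C7-C5 is drawn triple on the left and is a ring bond on the right. N6-N2 is a ring bond on the right as well.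

The step drawn here, read from left to right, is a 1,3-dipolar cycloaddition of an azide to an alkyne.

The saddle point and the minima on both sides were optimised at B3LYP-D3(BJ)/def2-SVP. Every other level here is a single point on those geometries. I have three questions. How high is the barrier at the geometry's own level? What does each other level give for this one saddle point? How far does each of them stand from the geometry's own level?

I now need an energy, and with it a convention: the level is B3LYP-D3(BJ)/def2-SVP in the gas phase, the energies are given in electronic energy and a barrier is counted from the separated molecules, unless something else is named. The calculation gives a barrier of 14.3 kcal/mol at B3LYP-D3(BJ)/def2-SVP in the gas phase, in electronic energy, above the separated molecules.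

Next come the single points. Two of the levels share a name and differ in basis set, so I take that pair in turn. The pair opens with a barrier of 18.0 kcal/mol at M06-2X/6-31G(d)//B3LYP-D3(BJ)/def2-SVP in the gas phase, in electronic energy, above the separated molecules. Its partner brings a barrier of 19.7 kcal/mol at M06-2X/6-311+G(d,p)//B3LYP-D3(BJ)/def2-SVP in the gas phase, in electronic energy, above the separated molecules. Three levels with other names and one common basis set remain. I start them with a barrier of 17.2 kcal/mol at PBE0-D3(BJ)/def2-TZVP//B3LYP-D3(BJ)/def2-SVP in the gas phase, in electronic energy, above the separated molecules. Then I write down a barrier of 19.7 kcal/mol at ωB97M-V/def2-TZVP//B3LYP-D3(BJ)/def2-SVP in the gas phase, in electronic energy, above the separated molecules. The list of barriers closes with a barrier of 22.1 kcal/mol at ωB97X-D/def2-TZVP//B3LYP-D3(BJ)/def2-SVP in the gas phase, in electronic energy, above the separated molecules.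

Now the other end of the path. What energy lies between the two sides at each level? I begin with a -76.9 kcal/mol reaction energy at B3LYP-D3(BJ)/def2-SVP in the gas phase, in electronic energy, between the separate, relaxed molecules of the two sides. The pair gives a -81.7 kcal/mol reaction energy at M06-2X/6-31G(d)//B3LYP-D3(BJ)/def2-SVP in the gas phase, in electronic energy, between the separate, relaxed molecules of the two sides. Its partner gives a -75.6 kcal/mol reaction energy at M06-2X/6-311+G(d,p)//B3LYP-D3(BJ)/def2-SVP in the gas phase, in electronic energy, between the separate, relaxed molecules of the two sides. The remaining three bring a -79.1 kcal/mol reaction energy at PBE0-D3(BJ)/def2-TZVP//B3LYP-D3(BJ)/def2-SVP in the gas phase, in electronic energy, between the separate, relaxed molecules of the two sides, then a -76.0 kcal/mol reaction energy at ωB97M-V/def2-TZVP//B3LYP-D3(BJ)/def2-SVP in the gas phase, in electronic energy, between the separate, relaxed molecules of the two sides, then a -74.6 kcal/mol reaction energy at ωB97X-D/def2-TZVP//B3LYP-D3(BJ)/def2-SVP in the gas phase, in electronic energy, between the separate, relaxed molecules of the two sides.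

That leaves my third question. I hold each barrier against the geometry's own level, in the same order. Beginning with the pair, from B3LYP-D3(BJ)/def2-SVP to M06-2X/6-31G(d)//B3LYP-D3(BJ)/def2-SVP the barrier, counted from the separated molecules, rises by 3.7 kcal/mol; both barriers are in electronic energy in the gas phase. For its partner, from B3LYP-D3(BJ)/def2-SVP to M06-2X/6-311+G(d,p)//B3LYP-D3(BJ)/def2-SVP the barrier, counted from the separated molecules, rises by 5.4 kcal/mol; both barriers are in electronic energy in the gas phase. Moving to the other names, from B3LYP-D3(BJ)/def2-SVP to PBE0-D3(BJ)/def2-TZVP//B3LYP-D3(BJ)/def2-SVP the barrier, counted from the separated molecules, rises by 2.9 kcal/mol; both barriers are in electronic energy in the gas phase. Then, from B3LYP-D3(BJ)/def2-SVP to ωB97M-V/def2-TZVP//B3LYP-D3(BJ)/def2-SVP the barrier, counted from the separated molecules, rises by 5.4 kcal/mol; both barriers are in electronic energy in the gas phase. Finally, from B3LYP-D3(BJ)/def2-SVP to ωB97X-D/def2-TZVP//B3LYP-D3(BJ)/def2-SVP the barrier, counted from the separated molecules, rises by 7.8 kcal/mol; both barriers are in electronic energy in the gas phase.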